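`O=C(C(F)(F)F)[C:8]1=[CH:1][CH2:6][CH2:9]1>>O=C(C(F)(F)F)[C:8]([CH:1]=[CH2:6])=[CH2:9]`

`Fc1ccc([C:8]2=[CH:1][CH2:6][CH2:9]2)cc1>>Fc1ccc([C:8]([CH:1]=[CH2:6])=[CH2:9])cc1`

The pair shown is made of two reactions of a single class: each time, from left to right as drawn, an electrocyclic ring opening of a cyclobutene.

One group separates the two reactions: the trifluoroacetyl member carries a trifluoroacetyl group, joined through its carbonyl carbon, and the 4-fluorophenyl member carries a 4-fluorophenyl group, joined through the ring carbon para to the fluorine. On the left-hand side of each reaction stands a cyclobutene, a four-membered carbon ring with one double bond, and this group is its one substituent. The ring runs through C8, C1, C6 and C9, with the double bond between C8 and C1. On the right-hand side stands an open-chain diene that carries the same group. The bond C6-C9 breaks. C1-C8 drops to a single bond. C6-C1 rises to a double bond, and C8-C9 rises to a double bond. The right-hand side joins no two atoms that are unjoined on the left-hand side. C6 and C9 are now two separate methylene ends, C6 on C1 and C9 on C8. In both members and on both sides, the varied group sits directly on C8. That atom is part of C1-C8 and of C8-C9, and its neighbour C9 is one end of the broken bond.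

The structures of reactants and products were optimised once, in the gas phase, and both media use them; either member's reaction energy is a difference between the reactant and the product, each at its lowest located minimum: right-hand side less left-hand side; two reaction energies within 1.0 kcal/mol of each other are too close to call; otherwise the more negative one is named as the lower; what is compared throughout is the electronic reaction energy at B3LYP-D3(BJ)/def2-SVP. Taken in the gas phase, the reaction energy is -4.3 kcal/mol in the trifluoroacetyl member's case and -6.0 kcal/mol in the 4-fluorophenyl member's, so that the 4-fluorophenyl member lies 1.7 kcal/mol lower. In a conductor-like polarizable continuum model of acetonitrile, -3.9 kcal/mol is computed as the reaction energy of the trifluoroacetyl member, -6.2 kcal/mol as that of the 4-fluorophenyl member: the 4-fluorophenyl member is lower in reaction energy by 2.3 kcal/mol. Subtracting the trifluoroacetyl member's reaction energy from the 4-fluorophenyl member's gives the energy of a formal exchange: the 4-fluorophenyl member's reaction forwards, the trifluoroacetyl member's backwards. The step from the gas phase to the conductor-like model of acetonitrile changes the reaction energy of the trifluoroacetyl member by +0.4 kcal/mol and that of the 4-fluorophenyl member by -0.2 kcal/mol; the difference was -1.7 kcal/mol and becomes -2.3 kcal/mol: a change of 0.6 kcal/mol. The count for this class covers 177 pairs built from 120 reactions: the median shift of a reaction energy is 0.6 kcal/mol in size, the median change of a difference 0.3 kcal/mol; eight in ten differences change by 0.7 kcal/mol or less; for the 114 pairs that can be ranked in the gas phase, the ranking in the conductor-like model of acetonitrile is the same in 107, reversed in none and too close to call in 7; this pair is one of the pairs counted for the class. If a further pair from the class is to be judged, carry the difference in the gas phase over unchanged; eight times out of ten the difference in the conductor-like model of acetonitrile lies within 0.7 kcal/mol of that; the ranking is kept in 107 of 114 ranked pairs; a difference changes by 0.3 kcal/mol in the median, a reaction energy on its own shifts by 0.6 kcal/mol: at least twice as much; the accuracy of the continuum model is not what these counts test. Carried over unchanged, this pair's difference would be off by 0.6 kcal/mol, within the 0.7 kcal/mol allowed; the 4-fluorophenyl member stays the lower member, in the gas phase and in the conductor-like model of acetonitrile.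

How often such an estimate holds was counted on some computed cases of the class; for further cases it may hold less often.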